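Student: What has to happen for `[NH2:3][C:6](=[O:9])[C@H:5]1CO1` to become `N[C-]=[O+][C@H]1CO1`, and how high is the hill?

Tutor: Look at the drawn structures before anything else. C5 is a carbon of the three-membered oxygen ring, and in the reactant it carries the amide group through C6. C6 itself bears the doubly bonded O9 and the amino nitrogen N3. In the product C5 sits on O9, and C6 keeps only O9 and N3 as neighbours, drawn with a formal negative charge next to a formally positive O9. Two bonds change as drawn. O9-C5 forms. C6-C5 breaks. The three reacting atoms C5, C6 and O9 make a ring of three at the saddle point.

What would one expect from the structures alone? The forecaster reasoned that an amide with its nitrogen conjugation would be traded for a carbene-like isomer that should be much poorer in energy. It argued that the amino group would help the carbon left behind, but that breaking a carbon-carbon bond for a carbon-oxygen single bond should demand a very large barrier. The forecaster pictured a bridged triangle with the ring carbon over the carbonyl bond. It expected a product-like transition state, so that the new bond to oxygen should be further developed than the old bond to carbon is dissolved.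

The saddle point and the energies at B97-D3/def2-mSVP are those of the data set of Grambow, Pattanaik and Green: electronic energies in the gas phase, each side as the set optimised it. The set checked that the motion of the imaginary mode fits the bonds that change and reports no path followed down from the saddle point. Bond orders (Wiberg, IAO basis) and IAO charges are ours, at B3LYP-D3(BJ)/def2-SVP on the set's geometries, as is any energy named at that level.

Now the geometry of the triangle. The calculation gives lengths of 1.72 Å for O9-C5 and 1.80 Å for C6-C5 at the transition state. For comparison, the calculation has C6-C5 at 1.51 Å in the reactant and O9-C5 at 1.41 Å in the product. On the forming bond: the blind forecast of 1.85 Å for O9-C5 at the transition state was 0.13 Å too long, which counts as a hit. On the breaking bond: the forecast of 2.05 Å for C6-C5 was 0.25 Å too long.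

How far has each bond come? In terms of bond order, O9-C5 stands at 47% of its change in bond order, and C6-C5 stands at 46% of its change in bond order. On the comparison of the two: the blind forecast that O9-C5 would be further along than C6-C5 at the transition state stays open: the calculation does not settle it. As for where the saddle point lies, this is a central transition state.

Does the amino group take part? The calculation shows N3-C6 with a bond order of 1.41 at the transition state and C6-O9 with a bond order of 1.38.

Only now the energies. The calculation gives a barrier above the reactant that comes to 93.3 kcal/mol. On this height: the blind forecast of 75.0 kcal/mol for the barrier was 18.3 kcal/mol too low. Comparing the two sides, the calculation finds a 51.1 kcal/mol reaction energy. For the way back it gives a reverse barrier above the product that comes to 42.3 kcal/mol.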